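Look at the groups on the reacting atoms as you read this reaction: `CCOC(=O)[C:8]#[N+:1][S-:4].C[C:5](C)=[CH:2]CC#N>>CCOC(=O)[C:8]1=[N:1][S:4][C@@H:2](CC#N)[C:5]1(C)C`. As drawn, from left to right, this step is a 1,3-dipolar cycloaddition of a nitrile sulfide to an alkene. What sits on the reacting atoms of the nitrile sulfide? C8 carries the ethyl ester group through its carbonyl carbon and is triply bonded to N1. N1 bears the formal positive charge, and S4, the terminal atom of the chain, bears the formal negative charge and has no other substituent. Now the alkene: what do you find at each end of its double bond? That double bond joins C5 and C2. C5 carries two methyl groups, and C2 carries one hydrogen and a methylene group that ends in the cyano group. Which bonds must change? Two bonds form: C8-C5 joins the ester-bearing carbon of the nitrile sulfide to the dimethyl-bearing end of the alkene, and S4-C2 joins the sulfur to the hydrogen-bearing end. C5-C2 drops to a single bond. C8-N1, drawn triple on the left, stands as a double bond on the right. What of the formal charges? The product as drawn carries none. You now have a five-membered ring of C8, N1, S4, C2 and C5. C2 is drawn as a stereocentre in that product. The zero of every barrier is the separated molecules; every barrier here is an electronic energy at B3LYP-D3(BJ)/def2-SVP; nothing was optimised in a solvent model: the gas-phase geometries are kept, and the energy in such a model is computed on them as they are. This step's barrier is 4.8 kcal/mol in the gas phase and 6.4 kcal/mol in a conductor-like polarizable continuum model of acetonitrile: the change of medium shifts the barrier by +1.6 kcal/mol. With 570 steps of this class counted, the barrier shifts by a median of +2.6 kcal/mol, in eight of ten steps by +1.7 kcal/mol to +4.4 kcal/mol; this step is one of the counted; it lies below that span. As for a further step of this class, its barrier in the gas phase plus 2.6 kcal/mol stands for the one in the conductor-like model of acetonitrile, in most cases within 1.8 kcal/mol, the span's greatest distance from the median; no error of a continuum model is in that margin, only the spread of the shift; the margin of this class is larger than half of its median shift (1.8 kcal/mol against 2.6 kcal/mol): in eight of ten counted steps the barrier shifts the same way, by +1.7 kcal/mol at one end and +4.4 kcal/mol at the other. This step's barrier by the rule is 4.8 kcal/mol plus 2.6 kcal/mol, which is 7.4 kcal/mol, beside 6.4 kcal/mol computed in the conductor-like model of acetonitrile, and that leaves 1.0 kcal/mol, inside the margin; the barrier in the gas phase, left as it is, lies 1.6 kcal/mol from the value computed in the conductor-like model of acetonitrile; a step past the span's end nearer the median may still be inside the margin, which goes by the longer side.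

How often such an estimate holds was counted on some computed cases of the class; for further cases it may hold less often.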